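`N[CH:2](O)[CH:9](N)[NH:7][CH3:5]`

Which bonds have to be made and broken between C2, C9, C5 and H5 in this step, `N[CH:2](O)[CH:9](N)[NH:7][CH3:5]>>N[CH-:9][NH+:7]=[CH2:5].N[CH2:2]O`? The steps of its class are taken from two public data sets and computed anew: those in which the same pattern of bonds between the same elements forms, breaks and changes in order.

What is the starting molecule? The reactant `[CH3:5][NH:7][CH:9](N)[CH:2](N)O` is an open chain with no ring, and its two central carbons are C2 and C9. C2 carries an amino group, a hydroxyl group and one hydrogen. C9 carries an amino group, one hydrogen and the nitrogen N7. N7 is a secondary amine nitrogen: it bears one hydrogen and the methyl carbon C5. H5 is one of the three hydrogens on C5.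

Where does H5 go? It passes from C5 to C2, across the chain: C5-H5 breaks and C2-H5 forms. C2-C9 breaks in the same step, so the molecule is cut into two products.

What does the C2 fragment become? It is `N[CH2:2]O`, aminomethanol. C2 keeps its amino and hydroxyl groups and now bears two hydrogens, the former H5 among them.

What is new in the other fragment? This product is `[CH2:5]=[NH+:7][CH-:9]N`. C5 is now a methylene end with two hydrogens and a double bond to N7, and N7 bears a positive formal charge beside its one hydrogen. C9 keeps its amino group and its hydrogen and bears a negative formal charge at the place where C2 was attached. C9 and N7 stay joined, by a link drawn as a single bond on both sides of the arrow. The two formal charges stand on these neighbouring atoms, and the product as a whole is neutral.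

Geometries from B3LYP-D3(BJ)/def2-SVP; on them electronic energies in the gas phase, barriers from the minimum at the reactant end of the path. From M06-2X/def2-TZVP to ωB97M-V/def2-TZVP this step's barrier goes from 76.4 kcal/mol to 77.0 kcal/mol: by +0.6 kcal/mol. In its class, 79 steps computed alike, the same change comes to +0.4 kcal/mol in the median and to between -0.1 kcal/mol and +0.8 kcal/mol in eight of ten: this step lies inside that span. A small median move, +0.4 kcal/mol: what counts on a next step of this class computed alike is the allowance, 0.5 kcal/mol around the barrier at M06-2X/def2-TZVP with the median added: it held in eight of ten or more of these steps. This step's own sum, 76.8 kcal/mol, misses its barrier at ωB97M-V/def2-TZVP by 0.2 kcal/mol: within the allowance; with nothing added the two barriers lie 0.6 kcal/mol apart; this step is one of the 79 steps counted.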